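`COC[N:8]=[N+:3]=[N-:5].C=CC(=O)[CH:6]=[CH2:9]`

How much does the barrier of this step depend on the level of theory?

Look first at the ring of five reacting atoms at the saddle point, N8, N3, N5, C9 and C6, and read them off the reaction `COC[N:8]=[N+:3]=[N-:5].C=CC(=O)[CH:6]=[CH2:9]>>C=CC(=O)[C@H:6]1[N:8](COC)[N:3]=[N:5][CH2:9]1`. On the left stand an azide, whose end atom N8 carries the methoxymethyl group, and a ketone with two vinyl arms. C6 and C9 belong to one of those arms, and the other arm stays as drawn. N8-C6 forms, and N5-C9 forms. C6-C9 drops to a single bond, and N8-N3 drops to a single bond. As drawn, from left to right, this step is a 1,3-dipolar cycloaddition of an azide to an alkene. The saddle point has the carbonyl group on C6 s-cis: its oxygen lies on the same side of its bond to C6 as the double bond C6-C9.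

That saddle point and the minima on both sides were optimised at B3LYP-D3(BJ)/def2-SVP, and every other level here is a single point on those geometries. Two questions are open. How high is the barrier at the geometry's own level? And what does each other level make of it?

Unless something else is named, barriers are counted from the separated molecules and given in electronic energy, in the gas phase, at B3LYP-D3(BJ)/def2-SVP. The calculation arrives at a 9.7 kcal/mol barrier above the separated molecules, in electronic energy at B3LYP-D3(BJ)/def2-SVP in the gas phase. The step as a whole carries a -28.6 kcal/mol reaction energy between the separate, relaxed molecules of the two sides, in electronic energy at B3LYP-D3(BJ)/def2-SVP in the gas phase.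

Now take the levels one name at a time, beginning with B3LYP/6-31G(d). This single point yields a 17.0 kcal/mol barrier above the separated molecules, in electronic energy at B3LYP/6-31G(d)//B3LYP-D3(BJ)/def2-SVP in the gas phase. For the whole step it yields a -23.0 kcal/mol reaction energy between the separate, relaxed molecules of the two sides, in electronic energy at B3LYP/6-31G(d)//B3LYP-D3(BJ)/def2-SVP in the gas phase. From B3LYP-D3(BJ)/def2-SVP to B3LYP/6-31G(d)//B3LYP-D3(BJ)/def2-SVP the barrier, counted from the separated molecules, rises by 7.3 kcal/mol; both barriers are in electronic energy in the gas phase.

The basis set stays in place for the next name, M06-2X/6-31G(d). Here the saddle point comes out with a 13.1 kcal/mol barrier above the separated molecules, in electronic energy at M06-2X/6-31G(d)//B3LYP-D3(BJ)/def2-SVP in the gas phase. The two ends of the step are separated by a -35.9 kcal/mol reaction energy between the separate, relaxed molecules of the two sides, in electronic energy at M06-2X/6-31G(d)//B3LYP-D3(BJ)/def2-SVP in the gas phase. From B3LYP-D3(BJ)/def2-SVP to M06-2X/6-31G(d)//B3LYP-D3(BJ)/def2-SVP the barrier, counted from the separated molecules, rises by 3.4 kcal/mol; both barriers are in electronic energy in the gas phase.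

The next name is PBE0-D3(BJ)/def2-SVP. This level assigns the step an 8.9 kcal/mol barrier above the separated molecules, in electronic energy at PBE0-D3(BJ)/def2-SVP//B3LYP-D3(BJ)/def2-SVP in the gas phase. Its figure for the whole step is a -36.5 kcal/mol reaction energy between the separate, relaxed molecules of the two sides, in electronic energy at PBE0-D3(BJ)/def2-SVP//B3LYP-D3(BJ)/def2-SVP in the gas phase. From B3LYP-D3(BJ)/def2-SVP to PBE0-D3(BJ)/def2-SVP//B3LYP-D3(BJ)/def2-SVP the barrier, counted from the separated molecules, moves by 0.8 kcal/mol: the two values count as about the same; both barriers are in electronic energy in the gas phase.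

Then comes ωB97X-D/def2-TZVP, which brings a basis set of its own. The saddle point now stands at an 18.4 kcal/mol barrier above the separated molecules, in electronic energy at ωB97X-D/def2-TZVP//B3LYP-D3(BJ)/def2-SVP in the gas phase. The whole step comes to a -29.3 kcal/mol reaction energy between the separate, relaxed molecules of the two sides, in electronic energy at ωB97X-D/def2-TZVP//B3LYP-D3(BJ)/def2-SVP in the gas phase. From B3LYP-D3(BJ)/def2-SVP to ωB97X-D/def2-TZVP//B3LYP-D3(BJ)/def2-SVP the barrier, counted from the separated molecules, rises by 8.7 kcal/mol; both barriers are in electronic energy in the gas phase.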